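Eyes on the drawing, please: `[H]/N=[C:4](\[N:12]=[C:6]=C)[O:11]C>>C=[C:6]([N:12]=[C:4]=N)[O:11]C`. This is the first reaction, and four of its atoms carry labels. What is C4 at the start? It is the carbon at the centre of the reactant `[H]/N=[C:4](\[N:12]=[C:6]=C)[O:11]C`. It holds a double bond to a nitrogen that bears a hydrogen, a single bond to N12 and a single bond to O11. O11 is the oxygen of a methoxy group, with its methyl carbon on the other side. N12 is the nitrogen that links C4 with C6. C6 is the middle carbon of a cumulated unit, doubly bonded to N12 on one side and to a terminal methylene carbon on the other.

What changes? O11-C6 forms and C4-O11 breaks. The methoxy group leaves C4 and ends on C6. N12-C6 drops to a single bond, and C4-N12 rises to a double bond. Now read the product `C=[C:6]([N:12]=[C:4]=N)[O:11]C`. The cumulated unit has moved: it runs through C4, which stands between N12 and the nitrogen that bore the hydrogen. C6 is now an alkene carbon that holds the methylene carbon, the methoxy oxygen O11 and N12. At the transition state the reacting atoms C4, N12, C6 and O11 form a ring of four atoms.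

Next drawing: `C[CH:1]=[O:2].N[O:10][CH:7]=O>>C[C@@H:1]([O:2][CH:7]=O)[O:10]N`. This is the second reaction, and again four atoms carry labels. You see two molecules on the left. In `C[CH:1]=[O:2]`, C1 is the aldehyde carbon, with a methyl group and a hydrogen on it, and O2 is its carbonyl oxygen. In `N[O:10][CH:7]=O`, C7 is a formyl carbon: it bears a hydrogen, a double bond to an unlabelled oxygen and a single bond to O10. O10 stands between C7 and an amino nitrogen.

Which bonds change here? C1-O10 forms, O2-C7 forms, and C7-O10 breaks. C1-O2 drops to a single bond. What is there at the end? In `C[C@@H:1]([O:2][CH:7]=O)[O:10]N`, C1 has four single bonds: to the methyl group, to a hydrogen, to O2 and to O10. O2 now carries the formyl group, and O10 has kept its amino nitrogen. At the transition state the reacting atoms C1, O2, C7 and O10 form a ring of four atoms.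

Put the two drawings next to each other. Where are they alike? In each, the reacting atoms close a ring of four at the transition state, and in each an oxygen gives up one carbon and ends on another carbon. In each, a double bond of the starting material is drawn single at the end. Where are they unlike? One ring holds a nitrogen, two carbons and an oxygen; the other holds two carbons and two oxygens. One reaction turns a molecule into an isomer of itself, with one bond that forms and one that breaks. The other joins an aldehyde to a formyl compound, with two bonds that form and one that breaks, and no cumulated unit appears on either side of it. Much differs between them, then. Keep one point in view before any energy comes in: two molecules go into the second reaction, one into the first reaction; in neither is a hydrogen among the atoms whose bonds form or break.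

How high is each barrier, and does the answer depend on the kind of energy you ask for?

The level is ωB97M-V/def2-TZVP on geometries from B3LYP-D3(BJ)/def2-SVP in the gas phase throughout; the first reaction's barriers are counted from the minimum at the reactant end of the path, the second's from the separated molecules. Temperature 298.15 K; zero-point and thermal terms from the frequencies at B3LYP-D3(BJ)/def2-SVP. The barrier of the first reaction, kind by kind, in kcal/mol: 40.8 (electronic energy), 39.5 (with zero-point energy), 39.1 (enthalpy), 40.3 (free energy, harmonic, 1 atm), 40.0 (free energy, low modes after Grimme, 1 M). From electronic energy to free energy, the second reaction's barrier in kcal/mol reads 36.9, 38.2 (zero-point energy added), 37.3 (enthalpy), 50.5 (free energy, harmonic, 1 atm), 48.8 (free energy, low modes after Grimme, 1 M).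

Go through the kinds one by one. What does zero-point energy do? In the calculation, adding zero-point energy moves the first reaction's barrier by -1.3 kcal/mol and the second reaction's by +1.3 kcal/mol: the first reaction's step is the lower by 2.6 kcal/mol. Which step should you watch in each reaction? By the computed numbers, the largest single step in size is zero-point energy in the first reaction, -1.3 kcal/mol, and the entropy term in the second, +13.2 kcal/mol. Set the two reactions side by side at that point: from enthalpy to free energy (harmonic, 1 atm) the second reaction's barrier shifts by +13.2 kcal/mol and the first reaction's by +1.2 kcal/mol; 12.0 kcal/mol lies between the two steps, and the higher one is the second reaction's. The fifth kind of energy brings a new standard state with it. From 1 atm to 1 M: the second reaction's free-energy barrier, in which two molecules become one saddle point, falls by 1.9 kcal/mol at 298.15 K (RT ln 24.46); the first reaction's, in which one species goes in, stays as it is. Where do the two barriers stand against each other at either end of the list? Computed end to end, the first reaction's barrier is the higher by 3.9 kcal/mol in electronic energy and the lower by 8.8 kcal/mol in free energy (low modes after Grimme, 1 M): the two have changed places. Is this pair alone among pairs of its kind? In the calculations, the step from enthalpy to free energy is the higher for the reaction from two molecules, as in 100 of 100 pairs of this kind. At the saddle point the two partners are one structure: what were free motions of two whole molecules are vibrations of one; that costs entropy, and so free energy at 298.15 K.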